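A: Given `[CH2:8](NC(C(=O)c1c2cc([N+](=O)[O-])ccc2[nH]c1)=O)[c:9]1[nH]ccc1.c12C([N:5](C(=O)c2cccc1)[O:6])=O>>[N+](c1cc2c([nH]cc2C(C(=O)N[CH:8][c:9]2[nH]ccc2)=O)cc1)([O-])=O.O=C1[N:5](C(=O)c2ccccc21)[OH:6]`, the forecaster thought that the two acyl groups would make O6 an electron-poor, reactive radical.

A: The reaction is a hydrogen atom transfer to the phthalimide N-oxyl radical.

B: What was the forecaster working from?

A: The forecaster was shown the structures, the bonds that change, the method and what was asked, and no number.

B: And what did it make of the carbon side?

A: The forecaster judged the C8-H8 bond to be unusually weak. It expected the radical on C8 to spread into the pyrrole ring through C9. The lone pair of the amide nitrogen should add some further stabilisation.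

B: Did it count on polar effects as well?

A: The forecaster reasoned that an electrophilic oxygen radical should pair well with a hydrogen on a carbon attached to an electron-rich ring. Some charge should shift from the pyrrole toward the imide at the saddle point. It expected little effect at C8 from the distant ketoamide and nitroindole portion.

B: How did that become a barrier?

A: The forecaster expected a low electronic barrier. Loss of stretching zero-point energy should lower it, and tightening of soft modes should add a little free energy. These two effects should nearly cancel.

B: What shape did it give the transition state?

A: The forecaster expected energy to be released, so the transition state should be somewhat early. A transfer between heavy atoms should remain fairly central. The C8-H8 bond should be stretched, and the forming H8-O6 bond should be slightly longer than it. The hydrogen should stay slightly closer to carbon.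

B: Now the calculation. What energies do we have?

A: On the energies, barriers are counted from the two partners' complex, in gas-phase free energy (Grimme's treatment of low modes, 298 K, 1 atm). The energies and geometries were produced by OrbMol v2, a neural network potential. The potential approximates ωB97M-V with def2-TZVPD. A small network taught on like steps at the potential's target DFT level adjusted the electronic energies and left the geometries unchanged. For this step the calculation returns a barrier that comes to 20.0 kcal/mol. The blind forecast of 9.0 kcal/mol for the barrier lay 11.0 kcal/mol too low. The barrier counts from one conformer and arrangement of the partners, and a lower one may exist.

B: And the energy of the whole step?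

A: The two sides differ by a -2.9 kcal/mol reaction energy, from the first minimum to the last, the products staying together as one complex.

B: What about the bonds beside the transfer, C8-C9 and N5-O6?

A: On the carbon side the structures show C8-C9 at 1.49 Å in the path's first minimum, a C8-C9 distance of 1.46 Å at the transition state and a C8-C9 distance of 1.40 Å at the end of the path. On the oxyl side they show an N5-O6 distance of 1.25 Å at the reactant end of the path, an N5-O6 distance of 1.32 Å in the transition structure and an N5-O6 distance of 1.36 Å at the product end of the path.

B: Which lengths describe the breaking bond?

A: The optimised structures have C8-H8 at 1.09 Å at the reactant end of the path and a C8-H8 distance of 1.26 Å at the transition state. The forecast of 1.25 Å for C8-H8 proved 0.01 Å too short.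

B: And the forming bond?

A: The product side has H8-O6 at 0.98 Å at the path's end, and the saddle point has H8-O6 of length 1.32 Å in the transition structure. The guess of 1.29 Å for H8-O6 came out 0.03 Å too short. Not drawn is a hydrogen bond at the end, from the former H8 to a carbonyl oxygen (three bonds from C8). The correction enters the electronic energy only, and the thermal terms are the potential's own.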